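Notes for later, one step only. The drawing first: `C/[C:1](c1ccc(Cl)cc1)=[S+:3]\[O-:5].C[C:9]#[C:2]Br>>C[C@@:1]1(c2ccc(Cl)cc2)[S:3][O:5][C:9](C)=[C:2]1Br`. On the left, C1 carries a methyl group and a chlorophenyl ring and is double-bonded to S3. S3 bears a formal plus charge and is joined to O5, which bears a formal minus charge. On the alkyne, C2 carries the bromine and C9 carries a methyl group.

As drawn, from left to right, this step is a 1,3-dipolar cycloaddition of a sulfine (a thiocarbonyl oxide) to an alkyne.

Reading across the arrow: C1-C2 forms and O5-C9 forms. C1-S3 drops to a single bond, and C2-C9 is drawn triple on the left and double on the right. The product holds a ring of five atoms: C1, C2, C9, O5 and S3.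

How high should the barrier be? From the structures alone, one would expect C1 to be the hard end to reach, since it already carries two groups. The forecaster reasoned that the aryl ring would have to twist out of conjugation as C1 becomes tetrahedral. It argued that an alkyne would be a poorer partner than an alkene because its in-plane pi bond should be less polarizable. It concluded that the new quaternary centre should push the barrier above that of a typical nitrone or azide addition.

And the energy of the whole step? The forecaster reasoned that two new sigma bonds should pay well for the loss of an alkyne pi bond and a weak carbon-sulfur pi bond. It expected the weak sulfur-oxygen single bond in the ring to temper that gain.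

Now the convention: unless something else is named, an energy here is an electronic energy at ωB97M-V/def2-TZVP on geometries from B3LYP-D3(BJ)/def2-SVP in the gas phase, and a barrier is counted from the separated molecules. At the saddle point the reacting atoms form a ring of five atoms. The calculation lands on a barrier in electronic energy above the separated molecules at ωB97M-V/def2-TZVP//B3LYP-D3(BJ)/def2-SVP in the gas phase that comes to 19.9 kcal/mol. The blind forecast of 23.0 kcal/mol for the barrier in electronic energy above the separated molecules at ωB97M-V/def2-TZVP//B3LYP-D3(BJ)/def2-SVP in the gas phase came out 3.1 kcal/mol too high.

Next, the other levels: with the saddle point and the minima on both sides kept as optimised at B3LYP-D3(BJ)/def2-SVP, the barrier in electronic energy above the separated molecules in the gas phase comes to 10.5 kcal/mol at B3LYP-D3(BJ)/def2-SVP, 9.8 kcal/mol at B3LYP-D3(BJ)/6-31G(d), 23.8 kcal/mol at ωB97X-D/def2-TZVP and 19.9 kcal/mol at ωB97M-V/def2-TZVP. Taking the first of those as reference, going from B3LYP-D3(BJ)/def2-SVP to B3LYP-D3(BJ)/6-31G(d)//B3LYP-D3(BJ)/def2-SVP, in electronic energy in the gas phase, moves the barrier, counted from the separated molecules, by 0.7 kcal/mol, which counts as about the same. Going from B3LYP-D3(BJ)/def2-SVP to ωB97X-D/def2-TZVP//B3LYP-D3(BJ)/def2-SVP, in electronic energy in the gas phase, raises the barrier, counted from the separated molecules, by 13.3 kcal/mol.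

Solvent goes last. One solvent first: going from the gas phase to a conductor-like polarizable continuum model of acetonitrile at B3LYP-D3(BJ)/def2-SVP, in electronic energy, raises the barrier, counted from the separated molecules, by 3.4 kcal/mol, and going from the gas phase to the SMD (solvation model based on density) continuum model of acetonitrile at B3LYP-D3(BJ)/def2-SVP, in electronic energy, raises the barrier, counted from the separated molecules, by 3.2 kcal/mol. Then the other: going from the gas phase to a conductor-like polarizable continuum model of toluene at B3LYP-D3(BJ)/def2-SVP, in electronic energy, raises the barrier, counted from the separated molecules, by 1.8 kcal/mol, and going from the gas phase to the SMD (solvation model based on density) continuum model of toluene at B3LYP-D3(BJ)/def2-SVP, in electronic energy, raises the barrier, counted from the separated molecules, by 2.2 kcal/mol.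

Where the step leads is the last question. The path ends with a reaction energy of -47.6 kcal/mol in electronic energy between the minima at the two ends of the path at ωB97M-V/def2-TZVP//B3LYP-D3(BJ)/def2-SVP in the gas phase. It also shows a reaction energy of -52.4 kcal/mol in electronic energy between the minima at the two ends of the path at B3LYP-D3(BJ)/def2-SVP in the gas phase. The two sides have a reaction energy of -54.3 kcal/mol in electronic energy between the separate, relaxed molecules of the two sides at ωB97M-V/def2-TZVP//B3LYP-D3(BJ)/def2-SVP in the gas phase. The blind forecast of -38.0 kcal/mol for the reaction energy in electronic energy between the separate, relaxed molecules of the two sides at ωB97M-V/def2-TZVP//B3LYP-D3(BJ)/def2-SVP in the gas phase came out 16.3 kcal/mol too high.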